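Start with what the drawing puts around the reacting atoms: `C[C:8]1=[C:11](c2ccccn2)[CH2:10][CH:4]=[CH:2][CH2:5]1>>C[c:8]1[c:11](-c2ccccn2)[cH:10][cH:4][cH:2][cH:5]1.[H][H]`. The six-membered carbon ring of `C[C:8]1=[C:11](c2ccccn2)[CH2:10][CH:4]=[CH:2][CH2:5]1` holds two saturated carbons, C5 and C10, across the ring from each other. H5 leaves from C5 and H10 leaves from C10. A methyl group sits on C8, the ring neighbour of C5, and a pyridyl ring sits on C11, the ring neighbour of C10. C8 and C11 are joined by a double bond, and C2 and C4 by the other double bond of the ring. C2 and C4 each carry one hydrogen. The step drawn here, read from left to right, is a loss of dihydrogen from a cyclohexa-1,4-diene to an arene. The drawing asks for one new bond, H10-H5, and for two bonds to break, H10-C10 and C5-H5.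

From these structures the forecaster reasoned that H10-H5 could form only as C5-H5 and H10-C10 lengthened, and it concluded that the three changes would be coupled. The forecaster inferred that no intermediate could form, so the path should run in one smooth stage. The forecaster assumed that the groups on C8 and C11 would matter little to C5 and C10, so C5-H5 and H10-C10 should change together. The forecaster argued that the demands of bringing H5 and H10 within bonding distance would keep the transition state near the middle of the path. The forecaster reasoned that C5-H5 and H10-C10 would have to stretch before H10-H5 and the new ring paid anything back, and it guessed the height of the barrier from that.

Now the path, from the reactant end onward. What follows is electronic energy at B3LYP-D3(BJ)/def2-SVP in the gas phase wherever nothing else is named, with each barrier counted from the minimum at the reactant end of the path. Bond orders are Wiberg bond orders in the IAO basis and charges are IAO charges. Watch H10 and H5, the two atoms that leave: at 1% of the stretch of the path in which the bonds change the electronic energy at B3LYP-D3(BJ)/def2-SVP in the gas phase is 19.5 kcal/mol above the minimum at the reactant end of the path, with H10-H5 at 1.61 Å (bond order 0.04), H10-C10 at 1.15 Å (0.87), C5-H5 at 1.15 Å (0.86).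

Where does the transition state lie? The transition state lies at 36% of the stretch of the path in which the bonds change. The blind forecast that the transition state would be central holds: judged by how far the bond changes have come at the transition state, 48% on average (under 40% early, over 60% late), the transition state is central; the per cent of the stretch says where it lies on the way, which is another measure.

And how high is the climb to it? The calculation finds a barrier in electronic energy above the minimum at the reactant end of the path at ωB97M-V/def2-TZVP//B3LYP-D3(BJ)/def2-SVP in the gas phase that comes to 48.8 kcal/mol. Along the path itself stands a barrier in electronic energy above the minimum at the reactant end of the path at B3LYP-D3(BJ)/def2-SVP in the gas phase that comes to 44.7 kcal/mol. The blind forecast of 42.0 kcal/mol for the barrier in electronic energy above the minimum at the reactant end of the path at B3LYP-D3(BJ)/def2-SVP in the gas phase came out 2.7 kcal/mol too low.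

Do C5-H5 and H10-C10 change together or one after the other? Along the path C5-H5 and H10-C10 change together. On the sequence, the blind forecast that the two bonds would change together along the path is left without a verdict here. As for the shape of the path, the forecast that the path would run in one stage holds: along the path the bonds change in one stage.

Back at H10 and H5, the atoms to watch again: at 98% of the stretch of the path in which the bonds change the electronic energy at B3LYP-D3(BJ)/def2-SVP in the gas phase is 21.4 kcal/mol above the minimum at the reactant end of the path, with H10-H5 at 0.77 Å (bond order 0.93), H10-C10 at 2.09 Å (0.05), C5-H5 at 2.11 Å (0.05). The point at 98% of that stretch is not the path's end: its energy stands 23.9 kcal/mol above the minimum at the product end of the path. The step comes out at a -2.5 kcal/mol reaction energy in electronic energy between the minima at the two ends of the path at B3LYP-D3(BJ)/def2-SVP in the gas phase.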